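`C=[C:4]([C:7](N)=[O:6])[C:2](=C)N`

The ring in which the bonds change holds four atoms at the saddle point: C2, C4, C7 and O6. The step as drawn is `C=[C:4]([C:7](N)=[O:6])[C:2](=C)N>>C=[C:4]=[C:7](N)[O:6][C:2](=C)N`. In this step, as in every member of its class, a carbon-oxygen bond forms, a carbon-carbon bond breaks, a carbon-carbon single bond becomes a double bond and a carbon-oxygen double bond becomes a single bond; the members are steps that start from one molecule, all from two public data sets and recomputed here. For the class it counts which bonds change and which of them share an atom, nothing else in the molecule; no member has more than 10 non-hydrogen atoms.

What does the reactant hold at these atoms? It is a diene with a primary amide on one of its two inner carbons. These inner carbons are C2 and C4, joined by the single bond C4-C2, and each holds a methylene end by a double bond. C2 also bears an amino group. C4 also bears C7, the amide carbon, which holds O6 by a double bond and bears an amino group of its own.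

Which bonds change among the four atoms? C4-C2 breaks and C2-O6 forms. C7-C4 rises to a double bond, and C7-O6 drops to a single bond.

What is new in the product? It is an allene and an ether. O6 now bridges C7 and C2, C4 bears two double bonds, one to its methylene end and one to C7, and C2 bears O6 in the place where the reactant had C4.

The two barriers told here count from the minimum at the reactant end of the path; in this class one molecule passes through the saddle point; all at B3LYP-D3(BJ)/def2-SVP, geometries and harmonic frequencies too, as an ideal gas at 298.15 K and 1 atm. The Gibbs free energy of activation is the electronic barrier plus the changes in zero-point energy and thermal enthalpy, plus the entropy term, which is minus the temperature times the change in entropy. In free energy the barrier of this step reads 85.0 kcal/mol, in electronic energy 88.4 kcal/mol: they differ by the correction, -3.4 kcal/mol. A lone molecule gives up neither its translation nor much of its rotation on the way up, so the entropy term stays small: -0.2 kcal/mol. 244 steps of the class are counted: their median correction is -1.8 kcal/mol, and four of five run from -3.2 kcal/mol to -0.4 kcal/mol; this step's correction lies under that range. With only the electronic barrier of a further step in hand: take off 1.8 kcal/mol, keep 1.4 kcal/mol as margin; at least four of five counted steps lay inside. For this step the median correction gives 86.6 kcal/mol, the computed barrier 85.0 kcal/mol: a gap of 1.6 kcal/mol, outside the margin.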